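Start with what the drawing shows. The molecule `[O-:8]/[S+:7]=[CH:5]/c1ccc(F)cc1` is a chain of three atoms, C5, S7 and O8. C5 bears one hydrogen and a para-fluorophenyl ring, S7 bears the formal positive charge, and O8 stands at the end of the chain with the formal negative charge. The alkyne `C[C:1]#[C:2]Br` has two carbons in its triple bond: C1 bears a methyl group and C2 bears a bromine atom.

What has to happen? The two ends of the chain, C5 and O8, must each find a carbon of the triple bond, and a ring of five atoms closes with S7 inside it. There are two ways of doing this. One is the bromo-bearing carbon at carbon path, `Fc1ccc(/[CH:5]=[S+:7]/[O-:8])cc1.C[C:1]#[C:2]Br>>C[C:1]1=[C:2](Br)[C@H:5](c2ccc(F)cc2)[S:7][O:8]1`. There C5-C2 and O8-C1 are the new bonds. Its product, `C[C:1]1=[C:2](Br)[C@H:5](c2ccc(F)cc2)[S:7][O:8]1`, has the bromine on the ring carbon joined to C5 and the methyl group on the ring carbon joined to O8. The other is the bromo-bearing carbon at oxygen path, `Fc1ccc(/[CH:5]=[S+:7]/[O-:8])cc1.C[C:1]#[C:2]Br>>C[C:1]1=[C:2](Br)[O:8][S:7][C@H:5]1c1ccc(F)cc1`. There the new bonds are C5-C1 and O8-C2. Its product, `C[C:1]1=[C:2](Br)[O:8][S:7][C@H:5]1c1ccc(F)cc1`, has the bromine on the ring carbon joined to O8 and the methyl group on the ring carbon joined to C5.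

Which of the two should have the lower barrier, and by what gap? The forecaster reasoned that the aryl group on C5 and the bromine on C2 would come to stand on adjacent ring atoms, and that the transition state would have to pay for this. The forecaster reasoned that bromine would push lone-pair density into the triple bond, and that this would enrich C1 and leave C2 the poorer carbon. The forecaster argued that O8 should engage C2 and that C5 should pair with C1. The forecaster expected that the bromo-bearing carbon at oxygen path would have the lower barrier, and that the gap between the two would be a clear one.

Barriers are counted from the separated molecules; unless something else is named they are given in electronic energy, in the gas phase, at ωB97M-V/def2-TZVP//B3LYP-D3(BJ)/def2-SVP. The blind forecast that the bromo-bearing carbon at oxygen path would have the lower barrier does not hold: the barrier in electronic energy above the separated molecules at ωB97M-V/def2-TZVP//B3LYP-D3(BJ)/def2-SVP in the gas phase on the bromo-bearing carbon at oxygen path, 20.8 kcal/mol, is higher than that on the bromo-bearing carbon at carbon path, 17.6 kcal/mol. On the size of the separation, the blind forecast of 3.0 kcal/mol for the gap by which the bromo-bearing carbon at oxygen path would lie below the other, both barriers taken in electronic energy above the separated molecules at ωB97M-V/def2-TZVP//B3LYP-D3(BJ)/def2-SVP in the gas phase, came out 6.2 kcal/mol too large.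

What can then be said of the two paths side by side? The bromo-bearing carbon at carbon path is favoured over the bromo-bearing carbon at oxygen path, of the paths computed. In figures, the barrier in electronic energy above the separated molecules at ωB97M-V/def2-TZVP//B3LYP-D3(BJ)/def2-SVP in the gas phase of the bromo-bearing carbon at carbon path lies 3.2 kcal/mol below that of the bromo-bearing carbon at oxygen path.

A barrier describes the way up and says nothing of the end point, and the end point has to be looked at on its own. What do the two products come to? The reaction energy in electronic energy between the separate, relaxed molecules of the two sides at ωB97M-V/def2-TZVP//B3LYP-D3(BJ)/def2-SVP in the gas phase on the bromo-bearing carbon at oxygen path, -55.1 kcal/mol, is higher than that on the bromo-bearing carbon at carbon path, -58.3 kcal/mol.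

How far have the new bonds come at each transition state? The bond orders are of Wiberg's kind, in the IAO basis and the charges are IAO charges, at B3LYP-D3(BJ)/def2-SVP. As to the position on the path, the transition state is early in both paths. Bond by bond, C5-C2 stands at 30% of its change in bond order at the transition state of the bromo-bearing carbon at carbon path, and O8-C1 stands at 24% of its change in bond order. The same question goes to the second pair of bonds: C5-C1 stands at 29% of its change in bond order at the transition state of the bromo-bearing carbon at oxygen path, and O8-C2 stands at 27% of its change in bond order. At the transition state of the bromo-bearing carbon at oxygen path, C5-C1 and O8-C2 are about equally far along.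

Where does the charge sit at these saddle points? Begin with the atom that plays one role in both paths. The charge on C5 at the transition state of the bromo-bearing carbon at oxygen path, -0.28 e, and that at the transition state of the bromo-bearing carbon at carbon path, -0.27 e, are about the same. The far end of the chain shows a charge of -0.71 e on O8 at the transition state of the bromo-bearing carbon at carbon path and a charge of -0.69 e on O8 at the transition state of the bromo-bearing carbon at oxygen path. The carbons of the triple bond are the atoms that trade partners between the paths. The alkyne carbons carry a charge of -0.25 e on C2 at the transition state of the bromo-bearing carbon at carbon path and a charge of 0.06 e on C1. Their counterparts carry a charge of -0.08 e on C1 at the transition state of the bromo-bearing carbon at oxygen path and a charge of -0.12 e on C2.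

One last check on the two barriers remains. The barrier in electronic energy above the separated molecules at B3LYP-D3(BJ)/def2-SVP in the gas phase on the bromo-bearing carbon at carbon path, 8.2 kcal/mol, is lower than that on the bromo-bearing carbon at oxygen path, 11.6 kcal/mol.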